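What bonds change in this step, and how high is its barrier? Begin with which groups sit on the reacting atoms in `O=C1CC[N+:8](=[CH2:4])[N-:9]1.C[Si](C)(C)[C:6]#[CH:3]>>C[Si](C)(C)[C:6]1=[CH:3][N:9]2C(=O)CC[N:8]2[CH2:4]1`. The step drawn here, read from left to right, is a 1,3-dipolar cycloaddition of an azomethine imine to an alkyne. In `[CH2:4]=[N+:8]1CCC(=O)[N-:9]1` a five-membered ring holds a carbonyl group, two methylene groups and the two nitrogens N8 and N9. N9 carries the formal negative charge and is bonded to the carbonyl carbon. N8 carries the formal positive charge and holds C4, a methylene end outside the ring, by a double bond. In `[CH:3]#[C:6][Si](C)(C)C` the triple bond C6-C3 has a trimethylsilyl group on C6 and a hydrogen on C3. Two bonds form: C4-C6 joins the methylene end to the silyl-bearing carbon, and N9-C3 joins the negatively charged nitrogen to the carbon with the hydrogen. C4-N8 drops to a single bond, and C6-C3 drops to a double bond. New in `C[Si](C)(C)[C:6]1=[CH:3][N:9]2C(=O)CC[N:8]2[CH2:4]1` is a second five-membered ring, of C4, C6, C3, N9 and N8, which shares both nitrogens with the old ring, and both nitrogens are now neutral. The geometries come from B3LYP-D3(BJ)/def2-SVP; the barriers, electronic energies in the gas phase, count from the separated molecules. +4.1 kcal/mol: by so much this step's barrier moves from B3LYP-D3(BJ)/def2-SVP, 3.6 kcal/mol, to B3LYP-D3(BJ)/def2-TZVP, 7.7 kcal/mol. The median move among 392 steps of its class computed alike is +4.2 kcal/mol; eight of ten of those steps lie between +3.2 kcal/mol and +5.2 kcal/mol: this step lies inside that span. For a next step computed alike, put the B3LYP-D3(BJ)/def2-TZVP barrier at the B3LYP-D3(BJ)/def2-SVP barrier plus the class's median, allowance 1.0 kcal/mol: in the class itself that held for eight of ten or more of the steps. Left as they are, this step's two barriers are 4.1 kcal/mol apart; the sum with the median is 7.8 kcal/mol, 0.1 kcal/mol the distance left: within the allowance. This step is one of the 392 steps counted.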